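Start with what the forecaster could see, and what it could not. It had the same drawing that you have in front of you now: `C/[CH:9]=[CH:7]\[CH:8]=[CH2:4].C1CC([CH:2]=[O:3])C1>>C[C@H:9]1[CH:7]=[CH:8][CH2:4][C@H:2](C2CCC2)[O:3]1`. It also had the list of bonds that change, along with the level and the medium in question. It had no energy, no length and no charge from the calculation. You begin from the same place, so what can you read off the drawing?

The step drawn here, read from left to right, is a hetero-Diels-Alder reaction of a diene with a heterodienophile.

Partner A is `[CH2:4]=[CH:8]/[CH:7]=[CH:9]\C`, which bears C4, C7, C8 and C9, and partner B is `[O:3]=[CH:2]C1CCC1`, which bears C2 and O3.

Partner A carries a methyl group on C9, and partner B carries a cyclobutyl group on C2. Two bonds form, C4-C2 and C9-O3, and the product is a ring of six atoms: O3, C2, C4, C8, C7 and C9. Inside that ring, C8-C7 rises to a double bond. C4-C8 and C7-C9 drop to single bonds, and so does C2-O3.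

Now think along with the forecaster. How high would the climb be? The forecaster reasoned that the carbonyl would be poorly activated because C2 carried only a cyclobutyl group. It argued that the methyl group on C9 would point inward in the reacting shape of the diene and would cost extra energy. It concluded that the barrier should stand above that of an activated case.

And the two new bonds? The forecaster reasoned that C4-C2 would develop further because C2 would be the electrophilic site and C4 the more accessible terminus. It expected C9-O3 to stay distinctly longer because of the methyl group at C9 and the polarisation of the carbonyl. What would the transition state look like? The forecaster judged that it should sit centrally along the path because bond formation would be partial at both ends.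

Now turn to the calculation. It locates a saddle point with a single imaginary frequency of 533i cm-1, and the path runs in one stage. Take the carbon-carbon contact to begin with: the optimised structure has C4-C2 measuring 2.08 Å at the transition state, and the forecast of 2.08 Å for C4-C2 turned out exactly right, which counts as a hit. On the oxygen side stands C9-O3 measuring 2.03 Å. The forecast of 2.30 Å for C9-O3 turned out 0.27 Å too long. The finished ring has C4-C2 measuring 1.53 Å at the product end of the path and C9-O3 measuring 1.42 Å.

How far have the bonds come at the saddle point? For that question you need a yardstick: by bond order is meant the Wiberg bond order in the IAO basis, by charge the IAO charge, at B3LYP-D3(BJ)/def2-SVP. The structure shows C4-C2 with a bond order of 0.45 at the transition state and C9-O3 with a bond order of 0.35. The frame of partner A carries C8-C7 with a bond order of 1.45, C4-C8 with a bond order of 1.40 and C7-C9 with a bond order of 1.41. Partner B brings C2-O3 with a bond order of 1.44. Now put the two new bonds side by side: the two forming bonds have made 41% of their change in bond order on average, with a synchronicity of 0.89 at the transition state. The blind forecast that the transition state would be central holds: this is a central transition state.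

What about the electrons? Begin with the frontier orbitals of the separate partners: the gap from the HOMO of partner B to the LUMO of partner A at B3LYP-D3(BJ)/def2-SVP, 6.1 eV, is larger than the gap from the HOMO of partner A to the LUMO of partner B at B3LYP-D3(BJ)/def2-SVP, 5.4 eV. Then go back to the saddle point and ask about charge. There, partner A has given up 0.18 e of charge at the transition state.

That leaves the energy, and you should know the footing before any figure comes in. What follows is electronic energy at ωB97M-V/def2-TZVP on geometries from B3LYP-D3(BJ)/def2-SVP in the gas phase, with each barrier counted from the separated molecules, wherever nothing else is named. Where does the path finish? The ring closure comes with a -29.4 kcal/mol reaction energy at ωB97M-V/def2-TZVP//B3LYP-D3(BJ)/def2-SVP in the gas phase, in electronic energy, between the separate, relaxed molecules of the two sides.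

What does it take to reach the saddle point? Look at the price of bending each partner into shape: the electronic distortion energy of partner B at B3LYP-D3(BJ)/def2-SVP in the gas phase, 12.6 kcal/mol, is smaller than that of partner A, 31.8 kcal/mol. Now bring in the attraction between the bent partners: the 31.8 kcal/mol of electronic energy to distort partner A, the 12.6 kcal/mol of electronic energy to distort partner B and the electronic interaction energy of -22.0 kcal/mol between them add up to the barrier of 22.4 kcal/mol in electronic energy above the separated molecules at B3LYP-D3(BJ)/def2-SVP in the gas phase.

And the barrier on the footing named above? The calculation arrives at a barrier of 28.1 kcal/mol at ωB97M-V/def2-TZVP//B3LYP-D3(BJ)/def2-SVP in the gas phase, in electronic energy, above the separated molecules. The blind forecast of 31.0 kcal/mol for the barrier in electronic energy above the separated molecules at ωB97M-V/def2-TZVP//B3LYP-D3(BJ)/def2-SVP in the gas phase turned out 2.9 kcal/mol too high.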